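`Cc1cc(C)nc(-n2nc(C)c([C:4](C)=[O:1])c2C)n1.[FeH2:9]<-1<-2(<-[C-]#[O+])<-[P:5](CC[NH:7]1CC[P:8]2(C(C)C)C(C)C)(C(C)C)C(C)C`

Hydrides H9a and H9b sit next to Fe9, N7 carries H7, and ethylene chains tie N7 to P5 and to P8. The other partner is a ketone: C4 holds O1 and a methyl group, and it hangs on a pyrazole ring that also carries methyl groups and a dimethylpyrimidine ring. We put the whole step on the board: `Cc1cc(C)nc(-n2nc(C)c([C:4](C)=[O:1])c2C)n1.[FeH2:9]<-1<-2(<-[C-]#[O+])<-[P:5](CC[NH:7]1CC[P:8]2(C(C)C)C(C)C)(C(C)C)C(C)C>>Cc1cc(C)nc(-n2nc(C)c([C@@H:4](C)[O-:1])c2C)n1.[FeH+:9]<-1<-2(<-[C-]#[O+])<-[P:8](C(C)C)(CC[NH:7]1CC[P:5]2(C(C)C)C(C)C)C(C)C`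

In the starting complex Fe9 bears carbon monoxide and an amine pincer with two diisopropylphosphino arms. The neural network potential OrbMol v2 produced energies and structures. As drawn, C4-H9a forms, and Fe9-H9a breaks. The drawing shows a hydride transfer from iron to a carbonyl carbon, which gives an ion pair. The complex was taken as a singlet throughout. This is one step of the cycle, from a complex treated as already formed.

The drawing leaves us some questions. Does H9a keep both contacts, to Fe9 and to C4, at the top of the climb? Does H7 stay on N7, or does it pass to O1? Do the ions part once H9a has moved? And what does the climb cost?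

We begin before the step, where we have only the assembly to go on. The two molecules form a single complex at the start. No bond lengths are given for the start and the end, as too few were checked.

Now we stand at the saddle point and take the moving atoms first. Fe9-H9a stands at 1.68 Å at the transition state, and C4-H9a reads 1.56 Å at the saddle. At the transition state O1-C4 measures 1.27 Å. Next we turn to N7 and its hydrogen. N7-H7 reads 1.04 Å at the saddle, and O1···H7 is 1.72 Å at the saddle. Then we go round the shell of the metal. Fe9-N7 is 2.07 Å at the transition state, and at the transition state Fe9-P8 reads 2.23 Å. Fe9-P5 is 2.21 Å in the transition state, and Fe9-H9b is 1.54 Å at the saddle point.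

After the step we go back to our questions. At the end H7 is still on N7 and holds O1, and the two ions lie together as a pair. At the end H9a still bridges to Fe9, a contact that is not drawn.

Last come the energies, and we note first what stands behind them. OrbMol v2 imitates ωB97M-V/def2-TZVPD; a small network taught at that level on like steps corrected its electronic energies. Zero-point energy is left out of the electronic energies, and a hydrogen moves in this step. The scale is gas-phase electronic energy, from the starting minimum. We write down a 12.1 kcal/mol barrier. One conformer and arrangement of the partners was followed, and a lower one may exist. Counted from the start, the final form is 9.8 kcal/mol higher. Beside it we put a return barrier of 2.3 kcal/mol. One barrier of the step, forward or back, is near the error of the method.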